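Notes to self on `C[C:1](C)(N[C:2](N)=[O:4])[C:7](=O)O>>C[C:1]1(C)N[C@:2]1(N)[O:4][C:7](=O)O`. Start from the drawing of `C[C:1](C)(N[C:2](N)=[O:4])[C:7](=O)O`. C1 is a quaternary carbon: it carries two methyl groups, the nitrogen of the urea unit and the carboxylic acid carbon C7. That nitrogen links C1 to C2, the urea carbonyl carbon, which also carries an amino group and the doubly bonded O4. C7 keeps its own carbonyl oxygen and its hydroxyl group throughout.

Now the product, `C[C:1]1(C)N[C@:2]1(N)[O:4][C:7](=O)O`. C1-C2 forms, so C1, the linking nitrogen and C2 make a three-membered ring as drawn. C1-C7 breaks and C7-O4 forms: the acid carbon leaves C1 and ends up on the former urea oxygen. C2-O4 drops to a single bond. The atoms that change partners are C1, C2, O4 and C7, and at the saddle point the reacting atoms form a ring of four atoms.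

The geometries, meaning the saddle point and the minima on both sides, were optimised at B3LYP-D3(BJ)/def2-SVP; every other level is a single point on those geometries. Questions to carry along: how high is the barrier for this step, and by how much does the number differ between the levels?

Convention before any energy: barriers are counted from the minimum at the reactant end of the path; unless something else is named they are given in electronic energy, in the gas phase, at B3LYP-D3(BJ)/def2-SVP.

For the geometry's own level the calculation gives an 88.4 kcal/mol barrier in electronic energy above the minimum at the reactant end of the path at B3LYP-D3(BJ)/def2-SVP in the gas phase. Leaving out the dispersion term, the same step has an 88.1 kcal/mol barrier in electronic energy above the minimum at the reactant end of the path at B3LYP/def2-SVP//B3LYP-D3(BJ)/def2-SVP in the gas phase. Next in the list comes a 94.0 kcal/mol barrier in electronic energy above the minimum at the reactant end of the path at M06-2X/def2-TZVP//B3LYP-D3(BJ)/def2-SVP in the gas phase. The remaining level yields a 94.8 kcal/mol barrier in electronic energy above the minimum at the reactant end of the path at ωB97M-V/def2-TZVP//B3LYP-D3(BJ)/def2-SVP in the gas phase.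

Reaction energies, same order of levels. The geometry's own level has a 41.7 kcal/mol reaction energy in electronic energy between the minima at the two ends of the path at B3LYP-D3(BJ)/def2-SVP in the gas phase. Its partner minus the dispersion term has a 40.9 kcal/mol reaction energy in electronic energy between the minima at the two ends of the path at B3LYP/def2-SVP//B3LYP-D3(BJ)/def2-SVP in the gas phase. Then come a 36.7 kcal/mol reaction energy in electronic energy between the minima at the two ends of the path at M06-2X/def2-TZVP//B3LYP-D3(BJ)/def2-SVP in the gas phase and a 38.7 kcal/mol reaction energy in electronic energy between the minima at the two ends of the path at ωB97M-V/def2-TZVP//B3LYP-D3(BJ)/def2-SVP in the gas phase.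

Now the shifts against the geometry's own level. On the dispersion term: at B3LYP-D3(BJ)/def2-SVP, in electronic energy, the D3(BJ) dispersion term moves the barrier, counted from the minimum at the reactant end of the path, by 0.4 kcal/mol, which counts as about the same. Going from B3LYP-D3(BJ)/def2-SVP to M06-2X/def2-TZVP//B3LYP-D3(BJ)/def2-SVP, in electronic energy in the gas phase, raises the barrier, counted from the minimum at the reactant end of the path, by 5.6 kcal/mol. Going from B3LYP-D3(BJ)/def2-SVP to ωB97M-V/def2-TZVP//B3LYP-D3(BJ)/def2-SVP, in electronic energy in the gas phase, raises the barrier, counted from the minimum at the reactant end of the path, by 6.4 kcal/mol.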